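Start with what sits on the reacting atoms. In the azide `[N-:4]=[N+:7]=[N:1]c1ccccc1Cl` the chain of three nitrogens runs from N1 through N7 to N4. N1 carries the aryl ring, a benzene ring with a chlorine on the carbon next to the point of attachment, and N4 at the far end carries nothing at all. In the alkene `[CH2:8]=[C:3](C)C` the double bond joins C3 and C8: C3 bears two methyl groups and C8 is a bare methylene end.

Each end of the azide has to bond to one end of the alkene, and that can happen in two ways. On the substituted carbon at substituted nitrogen path, N1-C3 and N4-C8 form, giving `C[C:3]1(C)[CH2:8][N:4]=[N:7][N:1]1c1ccccc1Cl`, with the aryl nitrogen next to the dimethyl carbon. On the substituted carbon at terminal nitrogen path, N1-C8 and N4-C3 form, giving `CC1(C)CN(c2ccccc2Cl)N=N1`, with the aryl nitrogen next to the methylene carbon. At the transition state the reacting atoms form a ring of five atoms on either path.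

The forecaster reasoned that the filled orbital of the alkene and the empty orbital of the azide would control the pairing. It thought that the filled orbital would be largest at C8 and that the empty one would be concentrated on N4. It reasoned that the best match would therefore join N4 to C8 and N1 to C3. The forecaster expected a penalty from the two methyl groups on C3 meeting the aryl ring on N1. The forecaster judged that the orbital match would outweigh that penalty. The forecaster expected that the path joining C3 to N1 would have the lower barrier, and it guessed a gap of its own between the two.

Energies are given in electronic energy at ωB97M-V/def2-TZVP//B3LYP-D3(BJ)/def2-SVP in the gas phase, unless something else is named, and a barrier is counted from the separated molecules. The blind forecast that the substituted carbon at substituted nitrogen path would have the lower barrier holds: the barrier in electronic energy above the separated molecules at ωB97M-V/def2-TZVP//B3LYP-D3(BJ)/def2-SVP in the gas phase on the substituted carbon at terminal nitrogen path, 19.2 kcal/mol, is higher than that on the substituted carbon at substituted nitrogen path, 17.4 kcal/mol. On the size of the gap, the blind forecast of 3.0 kcal/mol for the gap by which the substituted carbon at substituted nitrogen path would lie below the other, both barriers taken in electronic energy above the separated molecules at ωB97M-V/def2-TZVP//B3LYP-D3(BJ)/def2-SVP in the gas phase, came out 1.2 kcal/mol too large, which counts as a hit.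

Now to the two saddle points themselves. Bond orders are Wiberg bond orders in the IAO basis, at B3LYP-D3(BJ)/def2-SVP. In the structure where C3 meets N1, N4-C8 at the transition state of the substituted carbon at substituted nitrogen path, 2.08 Å, is shorter than N1-C3, 2.23 Å. In the structure where C3 meets N4, N1-C8 at the transition state of the substituted carbon at terminal nitrogen path, 2.16 Å, and N4-C3, 2.13 Å, are about the same.

Setting the two paths side by side, the substituted carbon at substituted nitrogen path is favoured over the substituted carbon at terminal nitrogen path, of the paths computed. The barrier in electronic energy above the separated molecules at ωB97M-V/def2-TZVP//B3LYP-D3(BJ)/def2-SVP in the gas phase of the substituted carbon at terminal nitrogen path lies 1.8 kcal/mol above that of the substituted carbon at substituted nitrogen path.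

How far along are the new bonds at these two saddle points? The mean share of their change in bond order that the two forming bonds have made at the transition state of the substituted carbon at substituted nitrogen path, 35%, and that at the transition state of the substituted carbon at terminal nitrogen path, 35%, are about the same. The transition state is early in both paths. The calculation also gives a single number for how evenly the two new bonds form on each path. The synchronicity at the transition state of the substituted carbon at substituted nitrogen path, 0.83, is smaller than that at the transition state of the substituted carbon at terminal nitrogen path, 0.95.

The two ring products come next: the reaction energy in electronic energy between the separate, relaxed molecules of the two sides at ωB97M-V/def2-TZVP//B3LYP-D3(BJ)/def2-SVP in the gas phase on the substituted carbon at substituted nitrogen path, -30.5 kcal/mol, is higher than that on the substituted carbon at terminal nitrogen path, -33.6 kcal/mol. The same two saddle points carry a second pair of barriers: the barrier in electronic energy above the separated molecules at B3LYP-D3(BJ)/def2-SVP in the gas phase on the substituted carbon at terminal nitrogen path, 13.9 kcal/mol, is higher than that on the substituted carbon at substituted nitrogen path, 11.6 kcal/mol.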